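`CC(C)(C)[N+:6]([BH3-:3])=[C:8](C)C>>CC(C)(C)[N:6]([BH2:3])[CH:8](C)C`

`C[C:8](C)=[N+:6](C1CC1)[BH3-:3]>>C[CH:8](C)[N:6](C1CC1)[BH2:3]`

The pair shown is made of two reactions of a single class: each time, from left to right as drawn, a hydride shift from boron to carbon in the Lewis adduct of a borane and an imine.

The single change between the two structures is the group on N6: a tert-butyl group in the tert-butyl member, a cyclopropyl group in the cyclopropyl member. On the left-hand side of each reaction stands an adduct in which B3 carries three hydrogens, H3 among them, and a formal negative charge. B3 is bonded there to N6, which bears the formal positive charge and a double bond to C8, a carbon with two methyl groups. On the right-hand side stands a neutral molecule in which B3 has two hydrogens and C8 carries the former H3, so that an isopropyl group stands on N6. The H3-C8 bond is new, B3-H3 is lost, and C8-N6 drops to a single bond. The changed group sits directly on N6, one end of C8-N6, on both sides of each reaction.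

Both reaction energies are defined alike: the difference between the reactant and the product, each at its lowest located minimum, with the left-hand side subtracted; reaction energies are ranked with their signs, the more negative being the lower, and not ranked at 1.0 kcal/mol or less apart; the four numbers rest on the structures optimised at B3LYP-D3(BJ)/def2-SVP; the four reaction energies are electronic energies, computed for the gas phase.

The tert-butyl member's reaction energy at B3LYP/def2-SVP amounts to -30.4 kcal/mol, the cyclopropyl member's to -24.2 kcal/mol: a difference of 6.2 kcal/mol, and the tert-butyl member lies lower.

At B3LYP-D3(BJ)/def2-SVP, -30.1 kcal/mol is computed as the reaction energy of the tert-butyl member, -24.1 kcal/mol as that of the cyclopropyl member; the difference comes to 6.0 kcal/mol, and the lower value belongs to the tert-butyl member.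

The cyclopropyl member's reaction energy less the tert-butyl member's equals the energy of an exchange on paper, in which the cyclopropyl member's reaction runs forwards and the tert-butyl member's backwards.

The step from B3LYP/def2-SVP to B3LYP-D3(BJ)/def2-SVP changes the reaction energy of the tert-butyl member by +0.3 kcal/mol and that of the cyclopropyl member by +0.1 kcal/mol; the difference reads +6.2 kcal/mol at B3LYP/def2-SVP and +6.0 kcal/mol at B3LYP-D3(BJ)/def2-SVP and so changes by 0.2 kcal/mol.

In this class, where 130 pairs of 95 reactions are counted, a pair's difference changes by a median of 0.2 kcal/mol, against 0.3 kcal/mol for a reaction energy alone, both as sizes; in eight pairs out of ten the change is 0.5 kcal/mol or less; 83 pairs can be ranked at B3LYP/def2-SVP, and at B3LYP-D3(BJ)/def2-SVP the ranking is unchanged in 78, reversed in none and lost, as too close, in 5; this pair was itself counted for the class.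

For a pair of the class that was not counted, estimate the difference at B3LYP-D3(BJ)/def2-SVP by the one at B3LYP/def2-SVP; eight times out of ten the two lie within 0.5 kcal/mol; the ranking is kept in 78 of 83 ranked pairs; one reaction energy alone shifts by 0.3 kcal/mol in the median, more than the 0.2 kcal/mol of a difference but short of double; the 0.5 kcal/mol reflects how the differences scatter, not how accurate either level is.

The rule, applied to this pair, misses by 0.2 kcal/mol, within the 0.5 kcal/mol allowed; the tert-butyl member stays the lower member, at B3LYP/def2-SVP and at B3LYP-D3(BJ)/def2-SVP.

How often such an estimate holds was counted on some computed cases of the class; for further cases it may hold less often.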